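The 2-chlorophenyl member: `Clc1ccccc1[C:9]#[N+:1][O-:4].C[C:8](F)=[CH2:2]>>C[C@:8]1(F)[O:4][N:1]=[C:9](c2ccccc2Cl)[CH2:2]1`

The 4-fluorophenyl member: `Fc1ccc([C:9]#[N+:1][O-:4])cc1.C[C:8](F)=[CH2:2]>>C[C@:8]1(F)[O:4][N:1]=[C:9](c2ccc(F)cc2)[CH2:2]1`

Read from left to right, both reactions drawn here are of one class: each is a 1,3-dipolar cycloaddition of a nitrile oxide to an alkene.

One thing differs between the two structures: the aryl group on C9. The 2-chlorophenyl member has a chlorine on the ring carbon next to the one bonded to C9, and the 4-fluorophenyl member has a fluorine on the ring carbon opposite that one. The aryl group stands directly on C9, an atom that gains a bond in both reactions; its halogen stands on the ring, away from the reacting atoms.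

Everything else is shared. In the nitrile oxide, C9 is triple-bonded to N1 and N1 is bonded to O4, with a formal plus charge on N1 and a formal minus charge on O4. The alkene is the same molecule in both members: C8 carries a fluorine and a methyl group and is double-bonded to the methylene end, C2.

Two bonds form: C9-C2 and O4-C8. C2-C8 drops to a single bond. C9-N1, drawn triple, is drawn double in the products. No bond breaks as drawn.

Each product is a neutral five-membered ring running O4, N1, C9, C2, C8, with the aryl group on C9 and the fluorine and methyl group on C8.

Two barriers that lie 1.0 kcal/mol or less apart count as too close to call; electronic energy and the gas phase apply to every barrier here; the energies at both levels rest on the geometries optimised at B3LYP-D3(BJ)/def2-SVP; the zero of both barriers is the separated molecules. At B3LYP/def2-SVP the barrier is 17.2 kcal/mol for the 2-chlorophenyl member and 16.1 kcal/mol for the 4-fluorophenyl member, a gap of 1.1 kcal/mol with the 4-fluorophenyl member as the lower. The 2-chlorophenyl member's barrier stands at 10.6 kcal/mol and the 4-fluorophenyl member's at 9.8 kcal/mol at B3LYP-D3(BJ)/def2-SVP, a gap of 0.8 kcal/mol: too close to call. The barriers move by -6.6 kcal/mol for the 2-chlorophenyl member and by -6.3 kcal/mol for the 4-fluorophenyl member between B3LYP/def2-SVP and B3LYP-D3(BJ)/def2-SVP; the gap between the two, counted as the 4-fluorophenyl member's barrier less the 2-chlorophenyl member's, changes from -1.1 kcal/mol to -0.8 kcal/mol, by 0.3 kcal/mol. Taking the counted pairs of the class together, 781 pairs of 884 reactions, the median size of a barrier's move is 7.6 kcal/mol, that of a gap's move 0.5 kcal/mol; 1.2 kcal/mol or less is the move of eight gaps in ten; 420 of the pairs have a gap that is called at B3LYP/def2-SVP: at B3LYP-D3(BJ)/def2-SVP the order is kept in 353 of these, turned round in 8 and too close to call in 59; the count takes in this pair too. As for a further pair of this class, the gap at B3LYP/def2-SVP stands for the gap at B3LYP-D3(BJ)/def2-SVP, give or take 1.2 kcal/mol in eight cases of ten; the barriers themselves move at least twice as far: 7.6 kcal/mol in the median against 0.5 kcal/mol; how true either level is lies outside these numbers. With 0.3 kcal/mol, the move of this pair's gap lies within the allowance of 1.2 kcal/mol; the pair's order, called at B3LYP/def2-SVP, comes too close to call at B3LYP-D3(BJ)/def2-SVP.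

How often such an estimate holds was counted on some computed cases of the class; for further cases it may hold less often.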